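Exam question: for the step `c1csc([C:9]#[N+:6][O-:8])c1.CO/[CH:5]=[CH:7]/C#N>>CO[C@@H:5]1[C:9](c2cccs2)=[N:6][O:8][C@H:7]1C#N`, which bonds change, in what sequence, and how high is the barrier?

The ring of atoms in which the bonds change runs through C9, N6, O8, C7 and C5, five atoms in all. The step drawn here, read from left to right, is a 1,3-dipolar cycloaddition of a nitrile oxide to an alkene. Partner A is `[O-:8][N+:6]#[C:9]c1cccs1`, which bears N6, O8 and C9, and partner B is `CO/[CH:5]=[CH:7]/C#N`, which bears C5 and C7. In partner A, C9 is triply bonded to N6 and carries a thiophene ring; N6 has a formal positive charge and O8 a formal negative one. In partner B, C5 and C7 are joined by a double bond; C5 carries the methoxy group and C7 the cyano group. Two bonds form, C9-C5 and O8-C7, and these close the ring. In the drawn product, C5-C7 drops to a single bond and C9-N6 drops to a double bond.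

Do the two new bonds arise in one passage, or does an intermediate lie between the two sides? Which of them comes first? The path has a single stage. The bond orders are of Wiberg's kind, in the IAO basis and the charges are IAO charges. The optimised saddle point has C9-C5 at 2.06 Å and O8-C7 at 2.28 Å at the transition state, and the path ends with C9-C5 at 1.52 Å at the product end of the path and O8-C7 at 1.44 Å. How far has each new bond come there? C9-C5 stands at 41% of its change in bond order at the transition state, and O8-C7 stands at 26% of its change in bond order. Along the path O8-C7 lags behind C9-C5. Where does the transition state lie between the two ends? The two forming bonds have made 33% of their change in bond order on average at the transition state, and the transition state is early. The three remaining ring bonds show C9-N6 with a bond order of 1.95 at the transition state, C5-C7 with a bond order of 1.40 and O8-N6 with a bond order of 1.41.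

Which partner gives electrons? The gap from the HOMO of partner A to the LUMO of partner B at B3LYP-D3(BJ)/def2-SVP, 5.4 eV, and the gap from the HOMO of partner B to the LUMO of partner A at B3LYP-D3(BJ)/def2-SVP, 5.3 eV, are about the same. The calculation places a net charge of -0.02 e on partner A at the transition state and a net charge of 0.02 e on partner B at the transition state.

How high is the climb to this point? Energies are given in electronic energy at B3LYP-D3(BJ)/def2-SVP in the gas phase and a barrier is counted from the separated molecules, unless something else is named. This step has a barrier of 13.5 kcal/mol above the separated molecules, in electronic energy at B3LYP-D3(BJ)/def2-SVP in the gas phase. What does it cost to bend each partner into shape, and how strongly do the bent partners attract each other? The electronic distortion energy of partner B at B3LYP-D3(BJ)/def2-SVP in the gas phase, 9.1 kcal/mol, is smaller than that of partner A, 23.8 kcal/mol. The calculation finds an electronic interaction energy of -19.3 kcal/mol between the two distorted partners at the transition state at B3LYP-D3(BJ)/def2-SVP in the gas phase. Where does the step end? The calculation closes the step with a reaction energy that comes to -29.4 kcal/mol between the separate, relaxed molecules of the two sides, in electronic energy at B3LYP-D3(BJ)/def2-SVP in the gas phase. For steps of this kind the more reliable ωB97M-V/def2-TZVP puts the reaction energy about 7 kcal/mol lower than B3LYP-D3(BJ)/def2-SVP does, which would make it about -36 kcal/mol for this step. ωB97M-V/def2-TZVP also gives this step a barrier of 18.5 kcal/mol, though it may overshoot there.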